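Let us start with what stands on the board. In `C=C[CH:8]=[C:9]=O` the carbon C8 carries a vinyl group and a hydrogen, and its neighbour C9 carries the terminal oxygen. In `C1CO[CH:3]=[CH:5]C1` the ring oxygen sits directly on C3, while C5 is joined to a ring methylene group. The new bonds C8-C3 and C9-C5 close a four-membered ring, and we arrive at `C=C[C@@H:8]1[C:9](=O)[C@H:5]2CCCO[C@@H:3]12`, a cyclobutanone joined to the six-membered ring.

How high is the climb? The forecaster reasoned that C9 is strongly electrophilic and that the ring oxygen makes C5 the nucleophilic end. It thought that the oxygen should bring the barrier under that of a plain alkene. The forecaster argued that the vinyl group on C8 tempers the electrophilicity somewhat, so it expected no very low barrier. For the reaction energy the forecaster reasoned that trading two pi bonds for two sigma bonds should pay strongly. It thought that the small ring and the lost conjugation of the vinyl group would take some of this back, yet it expected a markedly favourable balance.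

Before any number goes on the board we fix our convention: barriers are counted from the separated molecules; unless something else is named they are given in electronic energy, in the gas phase, at ωB97M-V/def2-TZVP//B3LYP-D3(BJ)/def2-SVP. For this saddle point we then write a barrier in electronic energy above the separated molecules at ωB97M-V/def2-TZVP//B3LYP-D3(BJ)/def2-SVP in the gas phase that comes to 18.3 kcal/mol. The blind forecast of 18.0 kcal/mol for the barrier in electronic energy above the separated molecules at ωB97M-V/def2-TZVP//B3LYP-D3(BJ)/def2-SVP in the gas phase lies 0.3 kcal/mol under the calculated value and counts as a hit. On the energy of the whole step, the blind forecast of -33.0 kcal/mol for the reaction energy in electronic energy between the separate, relaxed molecules of the two sides at ωB97M-V/def2-TZVP//B3LYP-D3(BJ)/def2-SVP in the gas phase lies 11.6 kcal/mol under the calculated value.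

Now we walk through the kinds of energy. With the vibrations in their ground state we have a barrier in electronic energy with zero-point energy above the separated molecules at ωB97M-V/def2-TZVP//B3LYP-D3(BJ)/def2-SVP in the gas phase that comes to 20.0 kcal/mol. The thermal step gives a barrier in enthalpy above the separated molecules at ωB97M-V/def2-TZVP//B3LYP-D3(BJ)/def2-SVP in the gas phase that comes to 19.3 kcal/mol. Next on the board comes a barrier in free energy (harmonic, 1 atm) above the separated molecules at ωB97M-V/def2-TZVP//B3LYP-D3(BJ)/def2-SVP in the gas phase that comes to 32.8 kcal/mol. Treating the soft vibrations differently, we get a barrier in free energy (low modes after Grimme, 1 atm) above the separated molecules at ωB97M-V/def2-TZVP//B3LYP-D3(BJ)/def2-SVP in the gas phase that comes to 33.1 kcal/mol. The standard state of a free energy for dissolved species is a fixed molar concentration of each species in place of a fixed gas pressure. In that state we write a barrier in free energy (low modes after Grimme, 1 M) above the separated molecules at ωB97M-V/def2-TZVP//B3LYP-D3(BJ)/def2-SVP in the gas phase that comes to 31.2 kcal/mol.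

From where do we count? The two partners can form a complex, and from there the same saddle point has a barrier in electronic energy above the complex of the two partners at ωB97M-V/def2-TZVP//B3LYP-D3(BJ)/def2-SVP in the gas phase that comes to 22.5 kcal/mol.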